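`C[C@@H:9]1[CH2:6][O:4][C:5]1=O`

One group is changed and nothing else: the substituent on C9 of the four-membered ring is a methyl group in `C[C@@H:9]1[CH2:6][O:4][C:5]1=O` and a 2-pyridyl group in `O=[C:5]1[O:4][CH2:6][C@H:9]1c1ccccn1`. The ring holds C9, C6, O4 and C5, and both members come apart along the same bonds, written for the methyl member as `C[C@@H:9]1[CH2:6][O:4][C:5]1=O>>C[CH:9]=[C:5]=O.[CH2:6]=[O:4]`. C9-C6 breaks, O4-C5 breaks, C9-C5 rises to a double bond and C6-O4 rises to a double bond. The varied group stands directly on C9, a reacting atom with two of these bonds on it.

What has to be known? Does the group change the barrier at all, and in which direction? Does it act at C9-C6, the bond on its own atom, or at O4-C5, across the ring? Does it touch the charges on the atoms that part?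

Any comparison of energies needs its terms stated: unless something else is named, an energy here is an electronic energy at ωB97M-V/def2-TZVP on geometries from B3LYP-D3(BJ)/def2-SVP in the gas phase, and a barrier is counted from the reactant at its lowest located minimum. In the calculation, from the 2-pyridyl member to the methyl member the barrier in electronic energy above the reactant at its lowest located minimum at ωB97M-V/def2-TZVP//B3LYP-D3(BJ)/def2-SVP in the gas phase goes up by 1.7 kcal/mol, from 59.0 kcal/mol to 60.7 kcal/mol. Does that ordering also appear at the level used for the geometries? Computed there, the barrier in electronic energy above the reactant at its lowest located minimum at B3LYP-D3(BJ)/def2-SVP in the gas phase for the 2-pyridyl member, 50.9 kcal/mol, is lower than that for the methyl member, 56.5 kcal/mol.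

A barrier leaves the structures at the top unseen, and each transition state has to be looked at. For bonds and charges, the charges are IAO charges and the bond orders are of Wiberg's kind, in the IAO basis, at B3LYP-D3(BJ)/def2-SVP. The group stands on C9, and the bond to ask about is C9-C6: how far has it come, and what charges do C9 and C5 carry? The two members are about the same in the share of its change in bond order that C9-C6 has made, the charge on C9 and the charge on C5, all at the transition state.

The bond across the ring remains. How far has O4-C5 come in each member? The calculation finds that the share of its change in bond order that O4-C5 has made at the transition state of the 2-pyridyl member, 41%, is smaller than that at the transition state of the methyl member, 63%. Each member must also be read against itself: which of its two breaking bonds has come further? At the transition state of the 2-pyridyl member, O4-C5 is less advanced than C9-C6, and C9-C6 and O4-C5 are about equally far along at the transition state of the methyl member.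

The end of the step has to be known as well: how much energy lies between each ring and its separate products? By the calculation, the reaction energy in electronic energy between the separate, relaxed molecules of the two sides at ωB97M-V/def2-TZVP//B3LYP-D3(BJ)/def2-SVP in the gas phase for the 2-pyridyl member, 33.9 kcal/mol, is lower than that for the methyl member, 38.5 kcal/mol.

O4 and C6 end up in `[CH2:6]=[O:4]`. What charge does each carry at the transition state? The charge on O4 at the transition state of the methyl member, -0.39 e, is more negative than that at the transition state of the 2-pyridyl member, -0.28 e, and the charge on C6 at the transition state of the methyl member, 0.09 e, is more positive than that at the transition state of the 2-pyridyl member, 0.06 e.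

Does the charge on O4 at the transition state go along with the barrier in this pair?

In this pair the lower barrier in electronic energy above the reactant at its lowest located minimum at ωB97M-V/def2-TZVP//B3LYP-D3(BJ)/def2-SVP in the gas phase goes with the less negative charge on O4 at the transition state.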